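What does this step do to its atoms, and what becomes of its barrier? Start with the groups in the drawing, `[CH3:1][OH:7].C[C@H](c1ccccc1F)[CH:8]=[O:2]>>[CH2:1]=[O:7].C[C@H](c1ccccc1F)[CH2:8][OH:2]`. On the left stands methanol, where C1 carries O7, H1 and two other hydrogens, and O7 carries H7. Beside it stands an aldehyde: C8 carries one hydrogen and a double bond to O2. The carbon next to C8 bears a methyl group, a hydrogen and a phenyl ring, and that ring has a fluorine on the ring carbon next to the point of attachment. As drawn, from left to right, this step is an uncatalysed transfer of two hydrogens from an alcohol to a carbonyl group. H1 passes from C1 to C8: H1-C1 breaks and H1-C8 forms. H7 passes from O7 to O2: O7-H7 breaks and H7-O2 forms. C1-O7 rises to a double bond, giving formaldehyde on the right. C8-O2 drops to a single bond, giving an alcohol in which C8 carries two hydrogens and O2 carries the former H7. Each barrier stands above the separated molecules; one level serves throughout, B3LYP-D3(BJ)/def2-SVP, and the energies are electronic; a solvent model enters by single points alone, on the geometries optimised in the gas phase. This step has a barrier of 21.6 kcal/mol in the gas phase and one of 23.7 kcal/mol in a conductor-like polarizable continuum model of acetonitrile, and the shift is +2.1 kcal/mol. With 249 steps of this class counted, the shift of the barrier has +2.4 kcal/mol as its median and +1.7 kcal/mol to +3.0 kcal/mol as the span of eight in ten; this step belongs to those counted and lies within that span. Should a further step of the class come up, its barrier in the gas phase plus 2.4 kcal/mol stands for the one in the conductor-like model of acetonitrile; the margin on that is 0.7 kcal/mol, the span's greatest distance from the median; that margin is on the change of medium alone. Worked through for this step, 21.6 kcal/mol plus 2.4 kcal/mol equals 24.0 kcal/mol; computed in the conductor-like model of acetonitrile, the barrier is 23.7 kcal/mol, so that 0.3 kcal/mol lies between the two, inside the margin; had nothing been added, 2.1 kcal/mol would lie between the two. B3LYP-D3(BJ)/def2-SVP puts this step's gas-phase barrier too low: on the same geometries ωB97M-V/def2-TZVP gives 30.2 kcal/mol.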